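Which bonds have to change in `COC(=O)C[N+:2](=[CH2:5])[O-:4].COC[C:9]#[CH:6]>>COC[C:9]1=[CH:6][CH2:5][N:2](CC(=O)OC)[O:4]1`, and how far along the path have they come at the saddle point?

Two bonds have to be made here, C5-C6 and O4-C9.

The step drawn here, read from left to right, is a 1,3-dipolar cycloaddition of a nitrone to an alkyne.

Let us take the partners in turn and read them off the drawing. The nitrone `[CH2:5]=[N+:2]([O-:4])CC(=O)OC` carries its three reacting atoms in a row: C5, N2 and O4. C5 is a methylene end, with two hydrogens on it and a double bond to N2. N2 bears the formal positive charge. O4 is bound to N2 alone and bears the formal negative charge. The third substituent on N2 is a methylene group carrying a methyl ester group, so the ester group stands one carbon away from the reacting nitrogen.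

The alkyne `[CH:6]#[C:9]COC` is a terminal one. C6 bears a single hydrogen, and C9 bears a methoxymethyl group, whose ether oxygen stands one carbon away from C9. A triple bond joins C6 and C9.

Now to the joining of the two partners. The methylene end C5 bonds to C6, the alkyne carbon with the hydrogen, and O4 bonds to C9, the alkyne carbon with the methoxymethyl group. C5-N2 drops to a single bond. C6-C9 drops from a triple to a double bond. N2-O4 is drawn as a single bond on both sides of the arrow. Every atom stays attached to its old neighbours, so the drawing shows no bond lost outright.

In the product `COC[C:9]1=[CH:6][CH2:5][N:2](CC(=O)OC)[O:4]1` the formal charges are gone. O4, N2, C5, C6 and C9 now make up a five-membered ring with nitrogen and oxygen side by side, and the double bond of that ring lies between C6 and C9. C9 keeps its methoxymethyl group, C6 keeps its hydrogen, C5 keeps its two hydrogens, and N2 keeps the methylene group with the ester on it.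

At the saddle point the reacting atoms form a ring of five atoms.

Energies are electronic, at B3LYP-D3(BJ)/def2-SVP in the gas phase, counted from the complex of the two partners; how far a bond has come means the share made of its change in Wiberg bond order between the path's two ends. The step has a barrier of 11.8 kcal/mol and a reaction energy of -46.1 kcal/mol. At the saddle point C5-C6 measures 2.17 Å (bond order 0.35) and O4-C9 measures 2.19 Å (bond order 0.27). The 223 steps of its class, computed alike, have a median of 31% for how far the two forming bonds have come at the saddle point, and eight of ten lie between 28% and 33%; here it is 30% on the mean: this step lies inside that span. Up to a reaction energy of -43.3 kcal/mol, their median, these steps make up the more downhill half, with saddle points at a median of 29%; the other half at 32%: in this class the bonds have come less far at the saddle points of the more downhill steps; this step is of the more downhill half. Three classes, computed alike and ordered by their median reaction energies, each with that median and, behind it, the median of how far the bonds have come at its saddle points: this step's own class, 223 steps: -43.3 kcal/mol, 31%; 174 steps of the kind a 6 pi electrocyclic ring closure: -22.7 kcal/mol, 40%; 58 steps of the kind a 1,5-electrocyclisation of a vinyldiazo compound to a 3H-pyrazole: -2.4 kcal/mol, 41%. On a next step of this step's class allow for 3 points to either side of the class's median: eight of ten or more of its steps lie within that; less far the more downhill that next step is. At the more reliable ωB97M-V/def2-TZVP the median reaction energy for the 1,5-electrocyclisation of a vinyldiazo compound to a 3H-pyrazole would be about -9 kcal/mol in place of -2.4 kcal/mol.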